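Reading the drawing `O=c1o[cH:5][cH:8][cH:4][cH:9]1.CO[C:7](C)=[CH2:1]>>CO[C@@:7]1(C)[C@@H:5]2OC(=O)[C@@H:9]([CH:4]=[CH:8]2)[CH2:1]1`, I start with what sits on the reacting atoms. On the six-membered ring of `O=c1[cH:9][cH:4][cH:8][cH:5]o1`, C5 is bonded to the ring oxygen and C9 to the carbon of the carbonyl group; each carries one hydrogen, and C8 and C4 lie between them. On `[CH2:1]=[C:7](C)OC`, C7 carries a methoxy group and a methyl group, while C1 is a plain methylene end. Comparing the two sides, two bonds form: C5-C7 and C9-C1. The carbon with the methoxy group ends up on C5, next to the ring oxygen, and the methylene end ends up on C9. C1-C7 drops to a single bond, C9-C4 and C8-C5 drop to a single bond, and C4-C8 rises to a double bond.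

The step drawn here, read from left to right, is a Diels-Alder reaction of a 2-pyrone with an alkene.

A synthetic chemist wants the height of the barrier for this step, and wants to see how strongly that number depends on the method. The saddle point and the minima on both sides were optimised at B3LYP-D3(BJ)/def2-SVP, and the other two levels are single points on those same structures. What does exchanging the basis set alone do to the barrier? What does another functional on the original basis set do to it? What height does each level give? The level is B3LYP-D3(BJ)/def2-SVP in the gas phase and the energies are given in electronic energy, unless something else is named; a barrier is counted from the separated molecules.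

Take the exchange of basis set to begin with. Set against B3LYP-D3(BJ)/def2-SVP, B3LYP-D3(BJ)/6-31G(d)//B3LYP-D3(BJ)/def2-SVP moves the barrier, counted from the separated molecules, by 0.3 kcal/mol, which counts as about the same, both in electronic energy in the gas phase. Next comes the other functional. Set against B3LYP-D3(BJ)/def2-SVP, PBE0-D3(BJ)/def2-SVP//B3LYP-D3(BJ)/def2-SVP lowers the barrier, counted from the separated molecules, by 2.8 kcal/mol, both in electronic energy in the gas phase.

Now the barriers themselves, starting from the level of the structures and keeping the same order. Keeping the structures of the saddle point and of the minima on both sides as B3LYP-D3(BJ)/def2-SVP gave them, the barrier in electronic energy above the separated molecules in the gas phase is 22.9 kcal/mol at B3LYP-D3(BJ)/def2-SVP, 22.6 kcal/mol at B3LYP-D3(BJ)/6-31G(d) and 20.1 kcal/mol at PBE0-D3(BJ)/def2-SVP.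

The other end of the path is the bridged product `CO[C@]1(C)C[C@@H]2C=C[C@H]1OC2=O`, set against the two separate partners. The calculation assigns the step a reaction energy of -19.0 kcal/mol at B3LYP-D3(BJ)/def2-SVP in the gas phase, in electronic energy, between the separate, relaxed molecules of the two sides. Next comes a reaction energy of -19.6 kcal/mol at B3LYP-D3(BJ)/6-31G(d)//B3LYP-D3(BJ)/def2-SVP in the gas phase, in electronic energy, between the separate, relaxed molecules of the two sides. Last in the order stands a reaction energy of -28.6 kcal/mol at PBE0-D3(BJ)/def2-SVP//B3LYP-D3(BJ)/def2-SVP in the gas phase, in electronic energy, between the separate, relaxed molecules of the two sides.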